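Start from the groups at the reacting atoms in `C[C:7]#[N+:5][CH2-:3].C[C:9]#[C:6]c1cccc(Cl)c1>>C[C:7]1=[N:5][CH2:3][C:6](c2cccc(Cl)c2)=[C:9]1C`. The step drawn here, read from left to right, is a 1,3-dipolar cycloaddition of a nitrile ylide to an alkyne. In the ylide `[CH2-:3][N+:5]#[C:7]C`, a methyl group sits on C7, and C7 is triple-bonded to N5, which carries the formal plus charge. N5 also carries C3, a methylene end with the formal minus charge. The alkyne `C[C:9]#[C:6]c1cccc(Cl)c1` has a methyl group on C9 and a meta-chlorophenyl group on C6, and C9-C6 is its triple bond. Two bonds form: C7-C9 links the two methyl-bearing carbons, and C3-C6 links the methylene end to the aryl-bearing alkyne carbon. The new ring in `C[C:7]1=[N:5][CH2:3][C:6](c2cccc(Cl)c2)=[C:9]1C` has five atoms: C7, N5, C3, C6 and C9. In that ring C7 bears a double bond to N5, C3 is a neutral methylene, C9-C6 is drawn double, and the formal charges are gone. Counted from the separated molecules: electronic energies, gas phase, geometries from B3LYP-D3(BJ)/def2-SVP throughout. The barrier of this step: 9.4 kcal/mol at M06-2X/def2-TZVP; 9.0 kcal/mol at ωB97M-V/def2-TZVP; the move, -0.4 kcal/mol. The class's own record, 143 steps computed alike: a median move of -0.4 kcal/mol, eight of ten from -0.7 kcal/mol to 0.0 kcal/mol: this step lies inside that span. In the median the class hardly moves, by -0.4 kcal/mol: what matters is the allowance; for a next step computed alike expect the barrier at ωB97M-V/def2-TZVP within 0.4 kcal/mol of its barrier at M06-2X/def2-TZVP plus the class's median: of the steps counted, eight of ten or more bear that out. This step itself: 9.4 kcal/mol at M06-2X/def2-TZVP against 9.0 kcal/mol at ωB97M-V/def2-TZVP, 0.4 kcal/mol apart; with the median added 9.0 kcal/mol, 0.0 kcal/mol apart: within the allowance. This step is one of the 143 steps counted.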